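`N#[C:4][CH2:8][C@H:7](N)[O:1]O`

Four atoms make up the ring in which everything happens: O1, C4, C8 and C7. Before trusting any story about them, it is worth checking what the drawing itself says. The reactant is `N#[C:4][CH2:8][C@H:7](N)[O:1]O`. C7 carries an amino group and the hydroperoxy group, whose inner oxygen is O1. C8 is the methylene carbon next to C7, and C4 is the carbon of the cyano group attached to C8. The products are `N[CH:7]=[CH2:8]` and `N#[C:4][O:1]O`. Reading one side against the other, O1-C4 forms, C8-C4 breaks and C7-O1 breaks, while C7-C8 rises to a double bond. The cyano group is handed from carbon to oxygen, and the molecule comes apart into two.

That much is bookkeeping. What has to be known beyond it? Where on the path does the transition state lie? How high is it? Do the three bonds change as one event or in separate stages, and is there a sequence among them? What do the atoms of the ring look like at the top, and what at the end of the stretch in which the bonds change?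

Two conventions are needed to make any number readable. For the bonds, by bond order is meant the Wiberg bond order in the IAO basis. For the energies, energies are given in electronic energy at B3LYP-D3(BJ)/def2-SVP in the gas phase, unless something else is named, and a barrier is counted from the minimum at the reactant end of the path.

The position comes first in the questioning: the transition state comes at 49% of the stretch of the path in which the bonds change. A second way of asking the same thing goes by the bonds themselves, and judged by how far the bond changes have come, the transition state is central.

What is there to look at in the ring close to that place? The distance from O1 to the cyano carbon, the hold of C8 on that same carbon, and what remains between C7 and its oxygen. In the computed path, 50% into the stretch of the path in which the bonds change, the electronic energy at B3LYP-D3(BJ)/def2-SVP in the gas phase stands at 60.7 kcal/mol above the minimum at the reactant end of the path; O1-C4 is 1.62 Å long (bond order 0.59), C8-C4 is 1.58 Å long (0.83), C7-O1 is 2.12 Å long (0.26).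

How high is the climb, then? The path's own answer is a barrier of 60.7 kcal/mol in electronic energy above the minimum at the reactant end of the path at B3LYP-D3(BJ)/def2-SVP in the gas phase. A sceptic wants a second opinion on the same geometry, and that opinion is a barrier of 66.6 kcal/mol in electronic energy above the minimum at the reactant end of the path at ωB97M-V/def2-TZVP//B3LYP-D3(BJ)/def2-SVP in the gas phase.

Now the question of the manner of change. As to stages, along the path the bonds change in one stage. One event still leaves room for a sequence inside it, and it has to be asked bond by bond. For the two bonds that break, along the path C7-O1 changes before C8-C4. For the two bonds at the cyano carbon, along the path C8-C4 lags behind O1-C4. A scale helps here: C7-O1 reaches half of its change at 35% of the stretch of the path in which the bonds change, and C8-C4 reaches half of its change at 73% of that stretch.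

What remains is the far end of the stretch. The things to check there are whether the cyano carbon still has any tie to C8, what O1 now holds, and where the energy stands. According to the calculation, 100% into the stretch of the path in which the bonds change, the electronic energy at B3LYP-D3(BJ)/def2-SVP in the gas phase stands at 46.8 kcal/mol above the minimum at the reactant end of the path; O1-C4 is 1.31 Å long (bond order 1.12), C8-C4 is 2.40 Å long (0.10), C7-O1 is 2.57 Å long (0.02).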